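In `C1CC([C@@H:3]2[CH:1]=[CH:9][CH:8]=[CH:7]2)C1>>C1CC([C:3]2=[CH:1][CH:9]=[CH:8][CH2:7]2)C1`, C3 carries the cyclobutyl group and H3, and it is bonded to the ring carbons C1 and C7. Each of C1, C9, C8 and C7 carries one hydrogen of its own. The cyclobutyl group is a four-membered ring of carbons, joined to the other ring through one of them, and none of its atoms bears a label.

What does the reactant ring look like? It is a five-membered ring of carbons with two carbon-carbon double bonds. These are C1-C9 and C8-C7, and C9-C8 is the single bond that links them. C3 is the ring carbon with four single bonds.

Where does the hydrogen end up? On the product side, the former H3 stands on C7, which now bears two hydrogens. C3 bears no hydrogen and keeps the cyclobutyl group. C3 and C7 are neighbours in the ring, so H3 passes from one carbon to the carbon next to it. H3-C3 breaks and H3-C7 forms.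

What becomes of the double bonds? C3-C1 rises to a double bond and C9-C8 rises to a double bond. C1-C9 drops to a single bond and C8-C7 drops to a single bond. The ring keeps its carbons and its two double bonds, now in new places, and the cyclobutyl group stands on a doubly bonded carbon, C3.

How high is the barrier to this passage of H3?

Energies are electronic, at B3LYP-D3(BJ)/def2-SVP; the barrier is counted from the minimum at the reactant end of the path; each number in a solvent rests on single points at the gas-phase geometries and is set against the gas phase; 0.5 kcal/mol or less counts as about the same.

For the step from `C1=CC(C2CCC2)C=C1` to `C1=CCC(C2CCC2)=C1`, the calculation finds a barrier of 24.3 kcal/mol in the gas phase.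

In the conductor-like model acetonitrile lowers the barrier by 1.0 kcal/mol and toluene lowers it by 0.5 kcal/mol: the second counts as about the same as in the gas phase.

In SMD acetonitrile lowers the barrier by 1.6 kcal/mol and toluene lowers it by 0.9 kcal/mol.

For acetonitrile SMD leaves the barrier 0.6 kcal/mol below the conductor-like model's, the larger of the two gaps between the models.

By charge is meant the IAO charge.

The named atoms are the ring carbons C3, C1, C9, C8 and C7 and the hydrogen H3, and the bonds that change at them are H3-C3 and H3-C7 to the hydrogen and C3-C1, C1-C9, C9-C8 and C8-C7 within the ring.

Signs aside, the named atoms bear 0.22 e more charge at the transition state than at the reactant end of the path.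

In every 100 steps computed alike whose named atoms bear over 0.10 e more charge, signs aside, at the transition state, acetonitrile in the conductor-like model lowers the barrier in 64, raises it in 16 and leaves it about the same in 20: this step belongs to the 64 with the lower barrier; in SMD acetonitrile lowers this step's barrier.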